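`FC1(F)CCC(CC1)C[CH2:8][N:5]1[CH2:3][CH2:2][NH:4][CH2:6][C@@H:9]1[C:1](=O)Nc1nc(c(s1)-c1cc(cnc1)N)C(C)=O`

We begin at the board with the rings: a piperazine, a thiazole, a pyridine and a difluorocyclohexane. An amide leaves the piperazine at C9 by way of C1 and reaches the thiazole through its nitrogen. The pyridine sits directly on the thiazole through a single bond, and a chain starting at C8 ties the difluorocyclohexane to N5. The thiazole also carries an acetyl group, and the pyridine carries an amino group. Here is the molecule: `FC1(F)CCC(CC1)C[CH2:8][N:5]1[CH2:3][CH2:2][NH:4][CH2:6][C@@H:9]1[C:1](=O)Nc1nc(c(s1)-c1cc(cnc1)N)C(C)=O`

We read the moving part straight off the drawing: the ring atoms C9-C6-N4-C2-C3-N5, with every other group carried along. The step is a piperazine ring leaving its chair. In the chair, C1 on C9 is equatorial, H4 on N4 is axial and C8 on N5 is axial. The path starts from this chair, which need not be the lower one. OrbMol v2 (a neural network potential) gave both energies and geometries. Before we open those results, we retell the forecast made from the drawing and the motion alone.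

The forecaster started from the bare saturated ring, whose nitrogens invert easily and whose torsions are softer than those of carbon, and placed the baseline slightly below that of the all-carbon ring. It then judged this chair not the best available, with the long chain through C8 pressed across the ring by hydrogens, and it expected the twisting ring to release much of that strain, pulling both the barrier and the end energy down. Against that it weighed the amide nitrogen-hydrogen leaning toward the lone pair on N5, a weak contact that stabilised the start and that twisting would distort, though rotation of the amide might recover part of it, perhaps even at N4. It also supposed that C8 and C1, held nearly gauche, kept some crowding along the whole path. The thiazole, pyridine and difluorocyclohexane it treated as spectators, worth only small dispersion changes. It committed to a barrier a little below the parent ring and a twist-boat a moderate step above the start.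

We turn to the calculation and walk the ring through its points, starting with the geometry. From the chair the ring moves to a twist-boat. The ring's puckering amplitude goes from 0.53 Å in the chair to 0.55 Å at the saddle point and to 0.76 Å in the twist-boat. The total of the bond angles around N4 reads 349° at the saddle point, against about 330° in the chair and about 335° in the twist-boat. The angle sum at N5 goes from about 335° in the chair to 335° in the transition structure and to about 335° in the twist-boat. Now we write the energies on the board. The measure is gas-phase electronic energy, from the first minimum. The ring climbs out of its chair over a 9.4 kcal/mol barrier. The path started from one starting conformer. The guess for the barrier, 8.5 kcal/mol, proved 0.9 kcal/mol too low. The end lies 3.9 kcal/mol above the start. We write 5.5 kcal/mol for the reverse step beside that figure. On end minus start the forecaster gave 4.5 kcal/mol, which is 0.6 kcal/mol too high. The potential imitates ωB97M-V/def2-TZVPD. We circle the twist-boat as the last point on our board. The step ends before the inverted chair, which was not computed.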